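`C/[CH:9]=[N+:2](/C)[O-:3].C/[CH:8]=[CH:4]/C>>C[C@H:9]1[N:2](C)[O:3][C@H:4](C)[C@H:8]1C`

`C/[CH:9]=[N+:2](/C)[O-:3].C/[CH:8]=[CH:4]/C(F)(F)F>>C[C@@H:9]1[N:2](C)[O:3][C@@H:4](C(F)(F)F)[C@@H:8]1C`

As drawn, from left to right, either reaction is a 1,3-dipolar cycloaddition of a nitrone to an alkene.

In the methyl member and the trifluoromethyl member alike, the nitrone is the same molecule: C9 is double-bonded to N2 and carries a methyl group, N2 carries a methyl group and the positive charge, and O3 sits on N2 with the negative charge. The alkene partner has its double bond between C8 and C4, and C8 carries a methyl group in both. The same two bonds form in both reactions: C9-C8 joins the nitrone carbon to one alkene carbon, and O3-C4 joins the nitrone oxygen to the other. No bond breaks outright in the drawing: C9-N2 drops to a single bond, and C8-C4 drops to a single bond. The one group that changes is on C4: a methyl group in the methyl member, a trifluoromethyl group in the trifluoromethyl member. It sits directly on an atom that takes a new bond. Each product is a neutral, saturated ring of five atoms, running N2, O3, C4, C8, C9, with methyl groups on N2, C8 and C9 and the changed group on C4.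

A gap is called only where it is larger than 1.0 kcal/mol; both members' barriers are counted from the separated molecules; electronic energy and the level B3LYP-D3(BJ)/def2-SVP apply to every barrier here; the energies in both media rest on the geometries optimised in the gas phase.

For the methyl member the barrier in the gas phase is 14.3 kcal/mol, for the trifluoromethyl member it is 10.8 kcal/mol; the trifluoromethyl member's is the lower by 3.5 kcal/mol.

In a conductor-like polarizable continuum model of toluene the calculation gives 16.1 kcal/mol for the methyl member and 12.5 kcal/mol for the trifluoromethyl member; the gap is 3.6 kcal/mol, and the lower barrier is the trifluoromethyl member's.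

The barriers move by +1.8 kcal/mol for the methyl member and by +1.7 kcal/mol for the trifluoromethyl member between the gas phase and the conductor-like model of toluene; the trifluoromethyl member's barrier less the methyl member's makes a gap of -3.5 kcal/mol before the change and of -3.6 kcal/mol after, a move of 0.1 kcal/mol.

Among 348 counted pairs that 443 reactions of the class form, by size, the median move is 1.7 kcal/mol for a barrier and 0.3 kcal/mol for a gap, and eight gaps of ten move by 0.5 kcal/mol or less; where the gap is called in the gas phase, in 252 pairs, the order holds in the conductor-like model of toluene in 236, turns in none and is too close to call in 16; this pair is among those counted.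

Where a further pair of the class comes in, take the gap in the gas phase as the estimate of the gap in the conductor-like model of toluene, usually to within 0.5 kcal/mol; a single barrier is another matter: its median move, 1.7 kcal/mol, is at least twice the gap's, 0.3 kcal/mol; what is counted is what the change of medium does to a pair's gap, not the error of the continuum model.

The gap of this pair moves by 0.1 kcal/mol, which lies within the 0.5 kcal/mol that covers eight cases of ten; the trifluoromethyl member has the lower barrier in the gas phase and in the conductor-like model of toluene alike: the order holds.

How often such an estimate holds was counted on some computed cases of the class; for further cases it may hold less often.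

B3LYP-D3(BJ)/def2-SVP puts the gas-phase barriers too low: on the same geometries ωB97M-V/def2-TZVP gives 20.4 kcal/mol for the methyl member and 17.8 kcal/mol for the trifluoromethyl member.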